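On seeing `[CH:1]#[N+:6][NH-:8].C/[CH:9]=[CH:7]\[N+](=O)[O-]>>C[C@@H:9]1[CH:1]=[N:6][NH:8][C@@H:7]1[N+](=O)[O-]`, the forecaster thought of the nitro group: it should draw density out of the double bond.

As drawn, from left to right, this step is a 1,3-dipolar cycloaddition of a nitrile imine to an alkene.

Partner A is `[CH:1]#[N+:6][NH-:8]`, which bears C1, N6 and N8, and partner B is `C/[CH:9]=[CH:7]\[N+](=O)[O-]`, which bears C7 and C9. As drawn, N6 bears the formal positive charge and N8 the formal negative one. Partner B carries its methyl group on C9 and its nitro group on C7. The two new bonds, C1-C9 and N8-C7, close a five-membered ring in the product `C[C@@H:9]1[CH:1]=[N:6][NH:8][C@@H:7]1[N+](=O)[O-]`. In that ring N6 stands between C1 and N8, C1-N6 drops from a triple to a double bond, and C9-C7 drops to a single bond.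

Which carbon should be the electrophilic site? The forecaster reasoned that C9, one atom removed from the nitro-bearing carbon, would play that part. It judged C1 to be the nucleophilic end of partner A. It expected C7 to be the carbon best able to accommodate negative charge.

How high should the climb be? The forecaster judged the electronic match to be good. It pictured partner A as a linear, high-energy species that should gain a great deal of stabilization on cyclization. The step should therefore be strongly exothermic, and that should keep the barrier down. The methyl group on C9 should blunt that carbon slightly and should push the barrier up a little.

How should the transition state look? The forecaster expected the pairing of C1 with C9 to drive that bond on, while N8-C7 should trail it. The nitro group should absorb the charge gathering on C7. The forecaster reasoned that such a barrier and such a release of energy should leave the structure close to the reactants. It concluded that the transition state would lie early.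

What does the calculation say about the climb? The setting, unless another is named: electronic energy with zero-point energy, M06-2X/def2-TZVP//B3LYP-D3(BJ)/def2-SVP, the gas phase, with a barrier measured from the complex of the two partners. The calculation arrives at a 10.2 kcal/mol barrier in electronic energy with zero-point energy above the complex of the two partners at M06-2X/def2-TZVP//B3LYP-D3(BJ)/def2-SVP in the gas phase. The blind forecast of 11.0 kcal/mol for the barrier in electronic energy with zero-point energy above the complex of the two partners at M06-2X/def2-TZVP//B3LYP-D3(BJ)/def2-SVP in the gas phase turned out 0.8 kcal/mol too high, which counts as a hit.

Does the path pause anywhere on the way? Along the path the bonds change in one stage, and the saddle point carries a single imaginary frequency of 375i cm-1. For the step as a whole there is a reaction energy of -59.1 kcal/mol in electronic energy with zero-point energy between the minima at the two ends of the path at M06-2X/def2-TZVP//B3LYP-D3(BJ)/def2-SVP in the gas phase.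

What does reaching the saddle point cost each partner? The electronic distortion energy of partner B at B3LYP-D3(BJ)/def2-SVP in the gas phase, 6.1 kcal/mol, is smaller than that of partner A, 9.5 kcal/mol. Against these costs stands an electronic interaction energy of -14.3 kcal/mol between the two distorted partners at the transition state at B3LYP-D3(BJ)/def2-SVP in the gas phase.

Which pair of frontier orbitals lies closer in energy? The gap from the HOMO of partner B to the LUMO of partner A at B3LYP-D3(BJ)/def2-SVP, 7.3 eV, is larger than the gap from the HOMO of partner A to the LUMO of partner B at B3LYP-D3(BJ)/def2-SVP, 4.1 eV.

Where do the new bonds stand at the saddle point? The optimised structure has C1-C9 at 2.20 Å at the transition state. The forecast of 2.20 Å for C1-C9 turned out exactly right, which counts as a hit. The structure also has N8-C7 at 2.51 Å. The forecast of 2.60 Å for N8-C7 turned out 0.09 Å too long, which counts as a hit. The finished ring has C1-C9 at 1.52 Å at the product end of the path and N8-C7 at 1.43 Å.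

The remaining question is the look of the transition state. The bond orders are of Wiberg's kind, in the IAO basis and the charges are IAO charges, at B3LYP-D3(BJ)/def2-SVP. The two new bonds show a bond order of 0.31 for C1-C9 at the transition state and a bond order of 0.18 for N8-C7. Among the bonds already drawn in the partners, the same point shows a bond order of 2.13 for C1-N6, a bond order of 1.56 for C9-C7 and a bond order of 1.53 for N6-N8. On average the two forming bonds stand at 24% of their change in bond order. The blind forecast that the transition state would be early holds: the transition state is early.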